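B: How high is the climb that opens this ring?

A: Start from the drawing, with every reacting atom labelled. `CO[C:9]1=[N:5][C@H:6](OC)[CH2:4]1>>CO[C:9](/[N:5]=[CH:6]/OC)=[CH2:4]`

The step drawn here, read from left to right, is a four-electron ring opening of a 1-azetine.

B: Which bonds have to change, and what stands on the reacting atoms?

A: The drawn ring has four members. C4-C6 breaks. C4-C9 rises to a double bond, N5-C6 rises to a double bond, and C9-N5 drops to a single bond. A methoxy group stands on C9 and a second one on C6, which also carries a hydrogen. C4 is a methylene end.

B: C4-C6 is the one bond that breaks. How long is it at the top of the path, and how long at the start?

A: The optimised structures have a C4-C6 distance of 1.57 Å at the reactant end of the path and a C4-C6 distance of 2.10 Å at the transition state.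

B: And how far has each of the four bonds come at that point?

A: By bond order is meant the Wiberg bond order in the IAO basis, by charge the IAO charge, at B3LYP-D3(BJ)/def2-SVP. The saddle point carries a bond order of 0.51 for C4-C6 at the transition state, and C4-C6 stands at 49% of its change in bond order. For the three bonds that shift in order, the calculation has a bond order of 1.26 for C4-C9, a bond order of 1.23 for N5-C6 and a bond order of 1.45 for C9-N5.

B: Where does that place the saddle point between the two ends? Is there any stop along the way?

A: This is a central transition state. On the second point, the path runs in one stage.

B: Which atom of the breaking bond takes up charge as C4 leaves C6?

A: Look at each atom at both points. The calculation has -0.32 e on C4 at the reactant end of the path and -0.44 e on C4 at the transition state. The other end of the bond holds 0.21 e on C6 at the reactant end of the path and 0.24 e on C6 at the transition state.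

B: Now the height.

A: Barriers are counted from the minimum at the reactant end of the path; unless something else is named they are given in electronic energy, in the gas phase, at ωB97M-V/def2-TZVP//B3LYP-D3(BJ)/def2-SVP. The climb comes out as a 26.1 kcal/mol barrier in electronic energy above the minimum at the reactant end of the path at ωB97M-V/def2-TZVP//B3LYP-D3(BJ)/def2-SVP in the gas phase.

B: Does a continuum of acetonitrile move it?

A: With one such model, going from the gas phase to the SMD (solvation model based on density) continuum model of acetonitrile at B3LYP-D3(BJ)/def2-SVP, in electronic energy, raises the barrier, counted from the reactant at its lowest located minimum, by 1.2 kcal/mol.

B: And where does the step end, once the open chain has formed?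

A: The path closes with a reaction energy of -3.9 kcal/mol in electronic energy between the minima at the two ends of the path at ωB97M-V/def2-TZVP//B3LYP-D3(BJ)/def2-SVP in the gas phase.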